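The forecaster pictured a strong nucleophile meeting a good acceptor. What exactly is drawn? The step is `[CH:5]#[N+:6][CH2-:7].CNC(=O)[CH:2]=[CH2:9]>>CNC(=O)[C@H:2]1[CH2:7][N:6]=[CH:5][CH2:9]1`. The step drawn here, read from left to right, is a 1,3-dipolar cycloaddition of a nitrile ylide to an alkene. Partner A is `[CH:5]#[N+:6][CH2-:7]`, which bears C5, N6 and C7, and partner B is `[CH2:9]=[CH:2]C(=O)NC`, which bears C2 and C9. Two bonds form, C5-C9 and C7-C2. The amide group stands on C2. The product is a five-membered ring with one carbon-nitrogen double bond.

What should the climb from the complex of the partners cost? The forecaster reasoned that such a pair should react readily. It reasoned that the free-energy cost should come from organising the two partners rather than from electronic reorganisation.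

Which new bond should be the shorter at the saddle point? The forecaster reasoned that C9 should carry the largest acceptor coefficient and that C5 should need the least rehybridisation. It concluded that C5-C9 should be the more advanced bond. The forecaster expected C7-C2 to lag, with C2 still drawing on conjugation with the amide.

And where on the path should the saddle point sit? The forecaster judged that both distances would be long beside the final single bonds. It concluded that a strongly exergonic step should have an early transition state.

Three things have to be established now: the height of the climb, the lengths of the new bonds at the saddle point, and the place of that point on the path. Each answer has to come from the calculation.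

Before any energy can mean something, its terms have to be fixed: unless something else is named, barriers are counted from the complex of the two partners and given in free energy (harmonic, 1 atm), in the gas phase, at M06-2X/def2-TZVP//B3LYP-D3(BJ)/def2-SVP. How high is the climb, and how much does the figure depend on the method? The barrier in free energy (harmonic, 1 atm) above the complex of the two partners in the gas phase, always with the saddle point and the minima on both sides as optimised at B3LYP-D3(BJ)/def2-SVP, comes to 8.1 kcal/mol at B3LYP-D3(BJ)/def2-SVP, 10.1 kcal/mol at B3LYP/6-31G(d), 6.6 kcal/mol at PBE0-D3(BJ)/def2-SVP, 6.3 kcal/mol at PBE0-D3(BJ)/def2-TZVP and 8.5 kcal/mol at M06-2X/def2-TZVP. The blind forecast of 9.0 kcal/mol for the barrier in free energy (harmonic, 1 atm) above the complex of the two partners at M06-2X/def2-TZVP//B3LYP-D3(BJ)/def2-SVP in the gas phase was 0.5 kcal/mol too high, which counts as a hit.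

Is there any stop along the way? The path has a single stage. Beyond the saddle point lies a -60.5 kcal/mol reaction energy between the minima at the two ends of the path, in free energy (harmonic, 1 atm) at M06-2X/def2-TZVP//B3LYP-D3(BJ)/def2-SVP in the gas phase.

What does the geometry of the saddle point look like? The optimised structure has C5-C9 measuring 2.30 Å at the transition state. The forecast of 2.25 Å for C5-C9 was 0.05 Å too short, which counts as a hit.

What about the other new bond? The calculation has C7-C2 measuring 2.68 Å. The forecast of 2.45 Å for C7-C2 was 0.23 Å too short. For comparison, the path ends with C5-C9 measuring 1.51 Å at the product end of the path and C7-C2 measuring 1.57 Å.

What does it cost to bring each partner into the shape of the saddle point? The electronic distortion energy of partner A at B3LYP-D3(BJ)/def2-SVP in the gas phase, 7.7 kcal/mol, is larger than that of partner B, 3.2 kcal/mol. Against that cost stands an electronic interaction energy of -11.9 kcal/mol between the two distorted partners at the transition state at B3LYP-D3(BJ)/def2-SVP in the gas phase.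

One more measure needs defining: by bond order is meant the Wiberg bond order in the IAO basis, by charge the IAO charge, at B3LYP-D3(BJ)/def2-SVP. How far have the bonds come at the saddle point? The structure carries a bond order of 0.28 for C5-C9 at the transition state and a bond order of 0.17 for C7-C2. The calculation also assigns a synchronicity of 0.78 at the transition state. The two forming bonds have made 23% of their change in bond order on average at the transition state. The blind forecast that the transition state would be early holds: the transition state is early.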